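The reactant `[CH3:9][C@@H:1]1C(=O)N[C@@H:6]1[CH3:8]` is a four-membered ring built from a carbonyl carbon, a nitrogen that carries one hydrogen, and the two carbons C6 and C1. C6 is bonded to the nitrogen and C1 to the carbonyl carbon, and the two are joined directly to one another. Each of them bears a methyl group: C8 sits on C6 and holds H8, C9 sits on C1 and holds H9. The labelled reaction is `O=C1N[C@H:6]([CH3:8])[C@@H:1]1[CH3:9]>>[O-][C+](N[CH:6]=[CH2:8])[CH:1]=[CH2:9].[H][H]`. On the product side stand an open chain, `[CH2:8]=[CH:6]N[C+]([O-])[CH:1]=[CH2:9]`, and a hydrogen molecule, `[H][H]`. Reading one side against the other gives the changes. C6-C1 breaks, and with it the four-membered ring opens. C8-H8 breaks and C9-H9 breaks, so each methyl group gives up one hydrogen. H8-H9 forms, which makes the hydrogen molecule. C8-C6 rises to a double bond and C1-C9 rises to a double bond, so the chain carries a vinyl group on the nitrogen and another on the former carbonyl carbon. That carbon is drawn with a positive charge and its oxygen with a negative one, so in the drawing the bond between them drops from double to single. At the saddle point the reacting atoms H8, C8, C6, C1, C9 and H9 form a ring of six atoms. Three bonds are given up and one new bond is made in a single step. How high is the barrier for this, and how much does the number move when the level of theory is changed? As a convention for what comes next, energies are given in electronic energy at B3LYP-D3(BJ)/def2-SVP in the gas phase, unless something else is named, and a barrier is counted from the minimum at the reactant end of the path. On the geometries found there, the calculation gives a barrier of 77.0 kcal/mol in electronic energy above the minimum at the reactant end of the path at B3LYP-D3(BJ)/def2-SVP in the gas phase, and alongside it a reaction energy of 37.0 kcal/mol in electronic energy between the minima at the two ends of the path at B3LYP-D3(BJ)/def2-SVP in the gas phase. What happens when the same functional is taken in its form free of the dispersion term? The calculation gives a barrier of 79.2 kcal/mol in electronic energy above the minimum at the reactant end of the path at B3LYP/def2-SVP//B3LYP-D3(BJ)/def2-SVP in the gas phase, and going from B3LYP-D3(BJ)/def2-SVP to B3LYP/def2-SVP//B3LYP-D3(BJ)/def2-SVP, in electronic energy in the gas phase, raises the barrier, counted from the minimum at the reactant end of the path, by 2.2 kcal/mol. The next functional comes with another basis set. For it the calculation gives a barrier of 83.5 kcal/mol in electronic energy above the minimum at the reactant end of the path at M06-2X/def2-TZVP//B3LYP-D3(BJ)/def2-SVP in the gas phase, and going from B3LYP-D3(BJ)/def2-SVP to M06-2X/def2-TZVP//B3LYP-D3(BJ)/def2-SVP, in electronic energy in the gas phase, raises the barrier, counted from the minimum at the reactant end of the path, by 6.6 kcal/mol. The reaction energy is then a reaction energy of 37.0 kcal/mol in electronic energy between the minima at the two ends of the path at M06-2X/def2-TZVP//B3LYP-D3(BJ)/def2-SVP in the gas phase. For the third functional the calculation gives a barrier of 85.1 kcal/mol in electronic energy above the minimum at the reactant end of the path at ωB97M-V/def2-TZVP//B3LYP-D3(BJ)/def2-SVP in the gas phase, with a reaction energy of 39.8 kcal/mol in electronic energy between the minima at the two ends of the path at ωB97M-V/def2-TZVP//B3LYP-D3(BJ)/def2-SVP in the gas phase. Against the starting level, going from B3LYP-D3(BJ)/def2-SVP to ωB97M-V/def2-TZVP//B3LYP-D3(BJ)/def2-SVP, in electronic energy in the gas phase, raises the barrier, counted from the minimum at the reactant end of the path, by 8.1 kcal/mol.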